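For the step `O=C(C(F)(F)F)[C:6]([CH:9]=[CH2:3])=[N+:4]=[N-:1]>>O=C(C(F)(F)F)[C:6]1=[CH:9][CH2:3][N:1]=[N:4]1`, which bonds between the labelled atoms are made and broken, and what stands on each side?

As drawn, from left to right, this step is a 1,5-electrocyclisation of a vinyldiazo compound to a 3H-pyrazole.

C3-N1 is the one bond to be made, and no bond is broken outright. C3-C9 drops to a single bond, and C9-C6 rises to a double bond. The carbon-nitrogen bond at C6 is drawn double in the reactant and single in the product. The reactant is an open chain built around C6. This carbon carries the diazo unit, with N4 bonded to it and N1 at the free end. It also carries the vinyl group, in which C9 bears one hydrogen and the terminal carbon C3 bears two. Its third substituent is the trifluoroacetyl group, a ketone carbonyl that carries a trifluoromethyl group. In the drawing of the reactant, N4 bears a formal positive charge and N1 a formal negative charge. The product has no formal charge on any atom, and it contains a five-membered ring of three carbons and two nitrogens. In this ring C3 is a methylene carbon between C9 and N1, while C6 is bonded to N4 and bears the trifluoroacetyl group.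

One set of geometries, optimised at B3LYP-D3(BJ)/def2-SVP, serves both levels; all energies are electronic energies in the gas phase; reaction energies are differences between the reactant and the product, each at its lowest located minimum.

At B3LYP-D3(BJ)/def2-SVP this step's reaction energy is 2.3 kcal/mol; at ωB97M-V/def2-TZVP it is -5.2 kcal/mol: the reaction energy shifts by -7.5 kcal/mol; so the reaction energy changes sign with the level.

Over 97 counted steps of this class, the same change of level shifts the reaction energy by -6.7 kcal/mol in the median, by -7.8 kcal/mol to -5.7 kcal/mol in eight of ten; among those counted, this step lies inside that span.

For a further step in this class, its reaction energy at B3LYP-D3(BJ)/def2-SVP less 6.7 kcal/mol stands for the one at ωB97M-V/def2-TZVP, usually to within 1.1 kcal/mol (how far the span above reaches from its median); what the margin covers is the shift's spread among the counted steps, not the error of either level.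

For this step the rule yields 2.3 kcal/mol less 6.7 kcal/mol, that is -4.4 kcal/mol; the calculation at ωB97M-V/def2-TZVP has -5.2 kcal/mol; the difference, 0.8 kcal/mol, is inside the margin.

How often such an estimate holds was counted on some computed cases of the class; for further cases it may hold less often.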